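Notes to self on one step, to reread later: `Br/[CH:9]=[CH:6]/[CH:7]=[CH2:1].CN(C)C(=O)C[CH:8]=[O:5]>>CN(C)C(=O)C[C@@H:8]1[CH2:1][CH:7]=[CH:6][C@@H:9](Br)[O:5]1`.

The forecaster reasoned that the bromodiene would supply four carbons and the aldehyde carbonyl two atoms, and that one ring would close in a single concerted event. As drawn, from left to right, this step is a hetero-Diels-Alder reaction of a diene with a heterodienophile. Partner A is `[CH2:1]=[CH:7]/[CH:6]=[CH:9]/Br`, which bears C1, C6, C7 and C9, and partner B is `CN(C)C(=O)C[CH:8]=[O:5]`, which bears O5 and C8.

Reading the drawing comes next. The chain runs from the bromine-bearing C9 through C6 and C7 to the methylene end C1. C8 is the aldehyde carbon, and one methylene links it to the dimethylamide group. C1-C8 forms and C9-O5 forms, and the product is a six-membered ring that holds O5. C7-C6 rises to a double bond. C1-C7 drops to a single bond, C6-C9 drops to a single bond, and C8-O5 drops to a single bond. The bromine stays on C9, which ends up joined to O5.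

Now the forecaster's polarity argument. It reasoned that C8 would be the electrophilic end of the carbonyl, with the amide carbonyl pulling density through the methylene. The forecaster argued that the bromine on C9 would push electron density toward the far end of the diene and that C1 would become the nucleophilic end. The forecaster expected C1-C8 to be the shorter contact at the transition state. It reasoned that C9-O5 would be clearly longer, since the carbonyl oxygen would turn nucleophilic only as the new carbon-carbon bond developed.

On the height of the barrier, the forecaster reasoned that the bromine would activate the diene only mildly and that the remote amide would do the same for the carbonyl. It argued that no catalyst would be there to help. The forecaster pictured C1-C8 as partly formed and C9-O5 as barely begun. It concluded that the transition state would be central.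

Time for the calculation, and a note on conventions: here the level is M06-2X/def2-TZVP//B3LYP-D3(BJ)/def2-SVP in the gas phase, energies are told in electronic energy and a barrier is measured from the separated molecules, save where something else is named. The transition state computed for this step is the exo one. The energies come before the geometry in these notes. The step as a whole comes with a reaction energy of -34.8 kcal/mol at M06-2X/def2-TZVP//B3LYP-D3(BJ)/def2-SVP in the gas phase, in electronic energy, between the separate, relaxed molecules of the two sides.

What does it cost to bend the two partners into place, and how much comes back once they interact? The 25.7 kcal/mol of electronic energy to distort partner A, the 15.4 kcal/mol of electronic energy to distort partner B and the electronic interaction energy of -20.5 kcal/mol between them add up to the barrier of 20.6 kcal/mol in electronic energy above the separated molecules at B3LYP-D3(BJ)/def2-SVP in the gas phase.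

How high is the climb on the energies that count for these notes? The calculation arrives at a 26.3 kcal/mol barrier at M06-2X/def2-TZVP//B3LYP-D3(BJ)/def2-SVP in the gas phase, in electronic energy, above the separated molecules. The blind forecast of 25.0 kcal/mol for the barrier in electronic energy above the separated molecules at M06-2X/def2-TZVP//B3LYP-D3(BJ)/def2-SVP in the gas phase was 1.3 kcal/mol too low, which counts as a hit.

On to the geometry, starting with the carbon-carbon bond. The path ends with C1-C8 at 1.52 Å at the product end of the path. The optimised structure of the transition state has C1-C8 at 1.99 Å at the transition state, and the forecast of 2.05 Å for C1-C8 was 0.06 Å too long, which counts as a hit.

The carbon-oxygen bond is the other one to check. Its end point is C9-O5 at 1.36 Å at the product end of the path. Back at the transition state the structure has C9-O5 at 2.08 Å at the transition state, and the forecast of 2.38 Å for C9-O5 was 0.30 Å too long.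

Electrons next, and one more convention: by bond order is meant the Wiberg bond order in the IAO basis, by charge the IAO charge, at B3LYP-D3(BJ)/def2-SVP. Between the two molecules, partner A has given up 0.23 e of charge at the transition state, and partner B has taken up 0.23 e of charge at the transition state. On the orbital side, the gap from the HOMO of partner B to the LUMO of partner A at B3LYP-D3(BJ)/def2-SVP, 5.5 eV, is larger than the gap from the HOMO of partner A to the LUMO of partner B at B3LYP-D3(BJ)/def2-SVP, 5.2 eV. The atoms of the oxygen end are worth a look. For C9 the path starts from a charge of -0.21 e on C9 at the reactant end of the path, and the saddle point has a charge of -0.07 e on C9 at the transition state.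

The old bonds of the two partners are on the move at this point as well. The transition state carries a bond order of 1.43 for C7-C6, a bond order of 1.39 for C1-C7 and a bond order of 1.45 for C6-C9. The carbonyl stands at a bond order of 1.41 for C8-O5.

The motion across the saddle comes with a single imaginary frequency of 580i cm-1. Of the stretching of the two forming bonds in the imaginary mode, C1-C8 makes up 74%.

Last question: how far have the new bonds come, and what does the transition state look like? The bond order of C1-C8 at the transition state, 0.50, is larger than that of C9-O5, 0.32. C1-C8 stands at 50% of its change in bond order at the transition state, and C9-O5 stands at 30% of its change in bond order. On average the two forming bonds stand at 40% of their change in bond order. The blind forecast that the transition state would be central holds: this is a central transition state.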